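Let us begin with what the forecaster could see: the two structures, the bonds that change, the level, the medium and what was asked. It saw no number of the calculation. On the board we write the step as drawn: `CC[N+:4](=[CH2:3])[O-:9].C[C:6]#[C:5]C=O>>CC[N:4]1[CH2:3][C:6](C)=[C:5](C=O)[O:9]1`. The step drawn here, read from left to right, is a 1,3-dipolar cycloaddition of a nitrone to an alkyne. Here partner A is `[CH2:3]=[N+:4]([O-:9])CC`, which bears C3, N4 and O9, and partner B is `C[C:6]#[C:5]C=O`, which bears C5 and C6.

We read the drawing slowly. C3 is a methylene carbon doubly bonded to N4, and N4 carries the formal positive charge, an ethyl group and O9, which carries the formal negative charge. A triple bond joins C6, which carries a methyl group, to C5, which carries the aldehyde group. C3-C6 forms and O9-C5 forms. C3-N4 drops to a single bond and C6-C5 drops to a double bond. The product is a ring of five atoms: C3, N4, O9, C5 and C6.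

The forecaster reasoned that the aldehyde group should polarise the triple bond and leave C6 as the electron-poor end. It mistook C3 for the nucleophilic site, which in a nitrone is the oxygen, and reasoned that C3 should attack C6. O9, wrongly taken to be less nucleophilic, was expected to pair with C5. The forecaster inferred that C3-C6 should run ahead of O9-C5 at the transition state. It guessed a distance for each of the two, with O9-C5 the longer. The forecaster thought an activated alkyne should react readily, but it also reasoned that the stiff alkyne must bend at both carbons. It judged that a barrier counted from the complex of the two partners should balance these two pulls. The forecaster reasoned that a strongly exothermic step should have an early transition state, with both new bonds long and the alkyne only partly bent.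

Now we open the calculation and go to the two new bonds. The ring in the finished molecule has C3-C6 measuring 1.51 Å at the product end of the path and O9-C5 measuring 1.36 Å. Back at the saddle point, the optimised structure has C3-C6 measuring 2.00 Å at the transition state. The forecast of 2.20 Å for C3-C6 turned out 0.20 Å too long. The other new bond shows O9-C5 measuring 2.37 Å. The forecast of 2.50 Å for O9-C5 turned out 0.13 Å too long, which counts as a hit.

One convention goes on the board now: unless the sentence names something else, read every energy as enthalpy at ωB97M-V/def2-TZVP on geometries from B3LYP-D3(BJ)/def2-SVP in the gas phase and every barrier as measured from the complex of the two partners. Which pair of frontier orbitals stands closer across the partners? The gap from the HOMO of partner A to the LUMO of partner B at B3LYP-D3(BJ)/def2-SVP, 4.3 eV, is smaller than the gap from the HOMO of partner B to the LUMO of partner A at B3LYP-D3(BJ)/def2-SVP, 6.7 eV. How far apart do the two ends of the path lie? The calculation gives a -41.6 kcal/mol reaction energy between the minima at the two ends of the path, in enthalpy at ωB97M-V/def2-TZVP//B3LYP-D3(BJ)/def2-SVP in the gas phase. The next question is what it costs to reach the saddle point from the separated molecules. The 12.8 kcal/mol of electronic energy to distort partner A, the 11.6 kcal/mol of electronic energy to distort partner B and the electronic interaction energy of -20.0 kcal/mol between them add up to the barrier of 4.4 kcal/mol in electronic energy above the separated molecules at B3LYP-D3(BJ)/def2-SVP in the gas phase. Between the two partners, the electronic distortion energy of partner B at B3LYP-D3(BJ)/def2-SVP in the gas phase, 11.6 kcal/mol, is smaller than that of partner A, 12.8 kcal/mol. The final energy on the board is a barrier that comes to 17.2 kcal/mol above the complex of the two partners, in enthalpy at ωB97M-V/def2-TZVP//B3LYP-D3(BJ)/def2-SVP in the gas phase. The blind forecast of 14.0 kcal/mol for the barrier in enthalpy above the complex of the two partners at ωB97M-V/def2-TZVP//B3LYP-D3(BJ)/def2-SVP in the gas phase turned out 3.2 kcal/mol too low.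

We turn to the bonds themselves, with a second convention on the board: bond orders are Wiberg bond orders in the IAO basis and charges are IAO charges, at B3LYP-D3(BJ)/def2-SVP. At the saddle point the two forming bonds stand at a C3-C6 bond order of 0.45 at the transition state and an O9-C5 bond order of 0.20. The bonds of the old framework come in with a C3-N4 bond order of 1.32, a C6-C5 bond order of 2.34 and an N4-O9 bond order of 1.31. How far have the forming bonds come? C3-C6 has covered 44% of the way to its product bond order, and O9-C5 has covered 19% of the way to its product bond order. The two forming bonds have made 31% of their change in bond order on average. On the look of the transition state, the blind forecast that the transition state would be early holds: the transition state is early.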